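The frontier orbitals of the two molecules in `Fc1c(F)c(F)c([C:4]#[CH:1])c(F)c1F.C1CO[BH:7]O1>>Fc1c(F)c(F)c(/[CH:4]=[CH:1]/[B:7]2OCCO2)c(F)c1F` are the place to begin. Partner A is `[CH:1]#[C:4]c1c(F)c(F)c(F)c(F)c1F`, which bears C1 and C4, and partner B is `[BH:7]1OCCO1`, which bears H7 and B7. Partner A has the HOMO of partner A at -7.2 eV at B3LYP-D3(BJ)/def2-SVP and the LUMO of partner A at -1.8 eV at B3LYP-D3(BJ)/def2-SVP. Partner B has the HOMO of partner B at -7.8 eV at B3LYP-D3(BJ)/def2-SVP and the LUMO of partner B at 0.8 eV at B3LYP-D3(BJ)/def2-SVP. Which pairing of a filled with an empty orbital lies closer? The gap from the HOMO of partner B to the LUMO of partner A at B3LYP-D3(BJ)/def2-SVP, 5.9 eV, is smaller than the gap from the HOMO of partner A to the LUMO of partner B at B3LYP-D3(BJ)/def2-SVP, 8.0 eV.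

Now the drawn structures. As drawn, from left to right, this step is a hydroboration of an alkyne by a free monomeric borane, boron and hydrogen adding to one side over four centres. Partner B holds a five-membered ring. Its boron, B7, bears H7 and two ring oxygens. On partner A, C4 bears the ring with five fluorines, and C1 bears a hydrogen. Two new bonds form, C1-B7 and C4-H7, and one breaks, B7-H7. The drawing leaves several matters open. How long are these three bonds at the saddle point, how far has each one changed, which way has charge moved, how high is the barrier, and where does the step end?

The optimised structure has C1-B7 at 1.76 Å and C4-H7 at 1.71 Å and B7-H7 at 1.27 Å at the transition state. For scale, the ends of the path have B7-H7 measuring 1.20 Å at the reactant end of the path, C1-B7 measuring 1.55 Å at the product end of the path and C4-H7 measuring 1.09 Å. The motion across the saddle point is described by a single imaginary frequency of 701i cm-1, and C4-H7 makes up 82% of the stretching of the three forming and breaking bonds in the imaginary mode.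

By bond order is meant the Wiberg bond order in the IAO basis, by charge the IAO charge, at B3LYP-D3(BJ)/def2-SVP. Which of the two new bonds has come further? The bond order of C1-B7 at the transition state, 0.54, is larger than that of C4-H7, 0.17, and at the transition state, C1-B7 is further along than C4-H7. Where does the saddle point lie between the two ends? The three forming and breaking bonds have made 34% of their change in bond order on average at the transition state, and the transition state is early. The path runs in one stage.

Which partner gives electrons by this point? Partner A has given up 0.20 e of charge at the transition state, and partner B has taken up 0.20 e of charge at the transition state. Among the reacting atoms, C4 has a charge of -0.03 e on C4 at the reactant end of the path and a charge of 0.11 e on C4 at the transition state.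

The energies remain. Unless something else is named, an energy here is an electronic energy at ωB97M-V/def2-TZVP on geometries from B3LYP-D3(BJ)/def2-SVP in the gas phase and a barrier is counted from the separated molecules. The calculation assigns this step a 38.3 kcal/mol barrier above the separated molecules, in electronic energy at ωB97M-V/def2-TZVP//B3LYP-D3(BJ)/def2-SVP in the gas phase. What does it cost to bend each partner into shape? The 10.1 kcal/mol of electronic energy to distort partner A, the 26.7 kcal/mol of electronic energy to distort partner B and the electronic interaction energy of -0.6 kcal/mol between them add up to the barrier of 36.2 kcal/mol in electronic energy above the separated molecules at B3LYP-D3(BJ)/def2-SVP in the gas phase. The step closes with a reaction energy that comes to -51.6 kcal/mol between the separate, relaxed molecules of the two sides, in electronic energy at ωB97M-V/def2-TZVP//B3LYP-D3(BJ)/def2-SVP in the gas phase.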